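On seeing `O(CC(F)(F)F)[C@@]([NH+:2]1CCCC1)(c1n(S(=O)(=O)N)ccc1-c1ccc(F)cc1)[O-:4].c1[nH:9][c:10](ccc1)=[O:1]>>c1cc(F)ccc1-c1c([C@@](OCC(F)(F)F)([N:2]2CCCC2)[OH:4])n(S(=O)(N)=O)cc1.c1ccc[n:9][c:10]1[OH:1]`, the forecaster thought at once of the charges in the substrate. It reasoned that a charge-separated species would be poorly stabilised in the gas phase.

The drawing is easy to read. One carbon carries O4 with a formal negative charge, N2 with a formal positive charge and the proton H2, a trifluoroethoxy group and a pyrrole ring. That ring has a sulfamoyl group on its nitrogen and a fluorophenyl group further round. The pyridone has H9 on its ring nitrogen N9 and O1 as a carbonyl oxygen on C10. As drawn, O4-H9 and H2-O1 form, N2-H2 and N9-H9 break, and O1-C10 becomes a single bond. In the products O4 carries the former H9, N2 is neutral and O1 carries the former H2. In kind, the step is a proton relay by way of 2-pyridone which converts a zwitterionic tetrahedral adduct into the neutral one.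

The alkoxide should be very basic, and the ammonium next to it should be strongly acidic. Neutralising that charge separation should release far more energy than tautomerising the pyridone would cost. The forecaster concluded that the free energy barrier would be low.

For the geometry, the forecaster judged the alkoxide to be the strongest driving partner. It argued that H9 would be polarised towards O4 in the reactants. The forecaster expected N9-H9 to be clearly stretched and near the middle of its transfer. The pyridone oxygen should become strongly basic only as it gains anionic character, so the transfer of H2 should be less advanced. The forecaster expected N2-H2 to be stretched only moderately and to stay mostly intact.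

Now for the calculation. Behind both geometries and energies stands a neural network potential named OrbMol v2. Counting starts at the minimum at the start of the path, with gas-phase free energy (Grimme's treatment of low modes, 1 atm and 298 K); in that minimum the molecules form one complex. This step comes out with a barrier of 3.4 kcal/mol. The blind forecast of 3.0 kcal/mol for the barrier lay 0.4 kcal/mol too low. Only one starting arrangement and conformer of the partners was followed.

Turning to the new bonds, the product side has O4-H9 measuring 0.99 Å in the path's last minimum and H2-O1 at 1.00 Å at the path's end. Between the same two bonds at the transition state, H2-O1 in the transition structure, 1.44 Å, is longer than O4-H9, 1.13 Å. The Wiberg bond orders were taken from GFN2-xTB. The saddle point has a bond order of 0.53 for O4-H9 at the saddle and a bond order of 0.23 for H2-O1. The carbon-oxygen bond of the pyridone ring appears there with a bond order of 1.37 for O1-C10. The bonds that break show a bond order of 0.66 for N2-H2 and a bond order of 0.33 for N9-H9.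

Their lengths are the last items to check. The proton on N2 gives N2-H2 measuring 1.04 Å at the start of the path and N2-H2 at 1.12 Å in the transition state. The forecast of 1.17 Å for N2-H2 was 0.05 Å too long. The proton on N9 gives N9-H9 of length 1.04 Å at the start of the path and N9-H9 at 1.38 Å in the transition state. The forecast of 1.32 Å for N9-H9 proved 0.06 Å too short. The potential was trained to match ωB97M-V with def2-TZVPD. The energy of the saddle point was lowered by three tenths of a kcal/mol, a correction fitted to DFT on like steps.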